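`C[c:5]1[n:7][n:9][n:4](-c2cccc(C3OCCO3)c2)[n:8]1`

Bonds to break: C5-N7 and N4-N9, in the step `C[c:5]1[n:7][n:9][n:4](-c2cccc(C3OCCO3)c2)[n:8]1>>C[C:5]#[N+:8][N-:4]c1cccc(C2OCCO2)c1.[N:7]#[N:9]`. No bond is drawn between atoms that were apart in the reactant, and every atom keeps at least one of the neighbours it had in the ring. The step drawn here, read from left to right, is a loss of dinitrogen from a 2,5-disubstituted tetrazole to a nitrile imine.

Reading the left side of the drawing, `C[c:5]1[n:7][n:9][n:4](-c2cccc(C3OCCO3)c2)[n:8]1`: the ring is five-membered and runs C5, N7, N9, N4, N8 and back to C5, so one carbon and four nitrogens. C5 carries the methyl group and has N7 and N8 as ring neighbours. N4 has N8 and N9 as ring neighbours and carries the benzene ring, which has a dioxolane ring at the meta position. N7, N8 and N9 carry no substituent. No bond of the dioxolane ring is drawn as changing.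

Cut C5-N7 and N4-N9 and the ring gives two fragments. Each of the two bonds has one atom in each fragment: C5 and N4 stay in the chain, N7 and N9 leave. N7 and N9 go off as `[N:7]#[N:9]`, with N9-N7 drawn as a triple bond. The other fragment is `C[C:5]#[N+:8][N-:4]c1cccc(C2OCCO2)c1`, the chain C5, N8, N4: C5-N8 is drawn as a triple bond, N8 has a formal positive charge and N4 a formal negative charge. The methyl group stays on C5 and the benzene ring stays on N4.

Two conventions for everything from here on. Barriers are counted from the minimum at the reactant end of the path; unless something else is named they are given in electronic energy, in the gas phase, at B3LYP-D3(BJ)/def2-SVP. Also, the charges are IAO charges and the bond orders are of Wiberg's kind, in the IAO basis.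

Now along the path, from the reactant end. Along the path the bonds change in one stage. Do C5-N7 and N4-N9 change together or one after the other? Along the path N4-N9 changes before C5-N7. For the notes: N4-N9 is half changed at 32% of the stretch of the path in which the bonds change, and C5-N7 is half changed at 54% of that stretch.

Look at C5-N7 and N4-N9 by length and bond order: at 52% of the stretch of the path in which the bonds change the electronic energy at B3LYP-D3(BJ)/def2-SVP in the gas phase is 37.7 kcal/mol above the minimum at the reactant end of the path, with C5-N7 at 1.64 Å (bond order 0.73), N4-N9 at 2.13 Å (0.40).

Where does the transition state lie? The transition state comes at 59% of the stretch of the path in which the bonds change. Judged by how far the bond changes have come, the transition state is late. How high does it stand? The calculation has a barrier in electronic energy above the minimum at the reactant end of the path at B3LYP-D3(BJ)/def2-SVP in the gas phase that comes to 39.1 kcal/mol. Beside that stands a barrier in electronic energy above the minimum at the reactant end of the path at ωB97M-V/def2-TZVP//B3LYP-D3(BJ)/def2-SVP in the gas phase that comes to 46.6 kcal/mol.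

Once more to C5-N7 and N4-N9: at 74% of the stretch of the path in which the bonds change the electronic energy at B3LYP-D3(BJ)/def2-SVP in the gas phase is 35.4 kcal/mol above the minimum at the reactant end of the path, with C5-N7 at 2.04 Å (bond order 0.26), N4-N9 at 2.29 Å (0.18).

The point at 74% of that stretch is not the path's end: its energy stands 17.4 kcal/mol above the minimum at the product end of the path. The step as a whole comes with a reaction energy of 18.0 kcal/mol in electronic energy between the minima at the two ends of the path at B3LYP-D3(BJ)/def2-SVP in the gas phase.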